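Which bonds change in the step `[CH:4]#[N+:9][O-:8].COC[C:2](C(F)F)=[O:6]>>COC[C@@:2]1(C(F)F)[O:8][N:9]=[CH:4][O:6]1`, and what does its barrier say for a further step of the same class? In `[CH:4]#[N+:9][O-:8]`, C4 carries one hydrogen and a triple bond to N9; N9 bears the formal positive charge and is bonded to O8, which bears the formal negative charge. In `COC[C:2](=[O:6])C(F)F`, the carbonyl carbon C2 is double-bonded to O6 and bears a difluoromethyl group and a methoxymethyl group, so that a carbon with two fluorines and a methylene carbon stand next to it. As drawn, from left to right, this step is a 1,3-dipolar cycloaddition of a nitrile oxide to a carbonyl group. Two bonds form on the way to `COC[C@:2]1(C(F)F)[O:6][CH:4]=[N:9][O:8]1`: C4-O6 joins the carbon end of the nitrile oxide to the carbonyl oxygen, and O8-C2 joins its oxygen end to the carbonyl carbon. O6-C2 drops to a single bond. C4-N9, drawn as a triple bond in the reactant, is drawn as a double bond in the product. The product's ring, as drawn, has five atoms: C2, O8, N9, C4 and O6. N9 and O8 carry no formal charge in the product. C2 there bears four different groups and is drawn as a stereocentre of one configuration. No structure was relaxed in a solvent model: each such model acts on the gas-phase geometries as they are; barriers are told in electronic energy, at B3LYP-D3(BJ)/def2-SVP; each barrier stands above the separated molecules. For this step the calculation gives a barrier of 10.3 kcal/mol in the gas phase and of 12.4 kcal/mol in a conductor-like polarizable continuum model of acetonitrile; that makes a shift of +2.1 kcal/mol. Taking the 72 counted steps of the class together, the same change of medium shifts the barrier by +2.8 kcal/mol in the median, and by +2.3 kcal/mol to +3.5 kcal/mol in eight of ten; this step is one of the counted; it lies below that span. Turning to a further step of this class, the class's rule gives that step's barrier in the conductor-like model of acetonitrile as the one in the gas phase plus 2.8 kcal/mol; the margin on that is 0.7 kcal/mol (so far does the span reach from its median); no error of a continuum model is in that margin, only the spread of the shift. This step's barrier by the rule is 10.3 kcal/mol plus 2.8 kcal/mol, which is 13.1 kcal/mol; in the conductor-like model of acetonitrile the calculation finds 12.4 kcal/mol, and that leaves 0.7 kcal/mol, inside the margin; the barrier in the gas phase, left as it is, lies 2.1 kcal/mol from the value computed in the conductor-like model of acetonitrile; a step past the span's end nearer the median may still be inside the margin, which goes by the longer side.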